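`O=[S:3]1(=O)[CH2:9][C:7](F)=[CH:1][C@@H:2]1c1ccccc1`

The five-membered ring holds one sulfur and four carbons. S3 carries two oxygens and is bonded to two carbons, C2 and C9. C2 bears a phenyl group and one hydrogen. C9 is a methylene end with two hydrogens and no other group. C9 is joined to C7, which bears the fluorine, and C7 is joined by a double bond to C1, a ring carbon with one hydrogen that links on to C2. The phenyl group therefore sits on a carbon bonded to sulfur, and the fluorine sits on a carbon one bond away from the sulfur-bound methylene.

The reaction as drawn is `O=[S:3]1(=O)[CH2:9][C:7](F)=[CH:1][C@@H:2]1c1ccccc1>>O=[S:3]=O.F[C:7](=[CH2:9])/[CH:1]=[CH:2]/c1ccccc1`.

As drawn, from left to right, this step is a cheletropic loss of sulfur dioxide from a 3-sulfolene to a diene.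

Reading the two sides against each other, C2-S3 and C9-S3 break, and the sulfur leaves with its two oxygens. C9-C7 rises to a double bond, C1-C2 rises to a double bond, and C7-C1 drops to a single bond. The open chain carries the fluorine on C7, an inner carbon of the diene, and the phenyl group on C2, at its other end.

What should happen at the two unlike ends of the ring? The forecaster reasoned that the phenyl group on C2 could spread the electron density that would develop as C2-S3 lengthened. The forecaster expected C2-S3 to loosen before C9-S3 because the methylene end would have no such help.

Would the change pass through an intermediate? The forecaster concluded that the path would have no intermediate and a single saddle.

Where should that saddle lie? The forecaster reasoned that both bonds would need to stretch before the conjugation of the diene could pay for them, and that the saddle would lie roughly midway between the two ends.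

How high should it stand? The forecaster assumed that the benzylic stabilisation at C2 should trim the barrier of the unsubstituted ring.

Now the path itself, walked from the reactant end. Two conventions come first.

What follows is electronic energy at B3LYP-D3(BJ)/def2-SVP in the gas phase wherever nothing else is named, with each barrier counted from the minimum at the reactant end of the path.

The charges are IAO charges and the bond orders are of Wiberg's kind, in the IAO basis.

The first thing to look at is the pair of bonds that tie the sulfur to the ring. In the calculation, at 2% of the stretch of the path in which the bonds change the electronic energy at B3LYP-D3(BJ)/def2-SVP in the gas phase is 4.6 kcal/mol above the minimum at the reactant end of the path, with C9-S3 at 1.86 Å (bond order 0.71), C2-S3 at 1.96 Å (0.63).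

The same pair is what to watch next, now at the middle of the stretch. On the computed path, at 50% of that stretch the energy is 14.6 kcal/mol, with C9-S3 at 2.12 Å (bond order 0.47), C2-S3 at 2.43 Å (0.28).

At 50% of that stretch the path is not yet at its end: the energy there lies 17.5 kcal/mol above the minimum at the product end of the path.

The calculation gives a -2.9 kcal/mol reaction energy in electronic energy between the minima at the two ends of the path at B3LYP-D3(BJ)/def2-SVP in the gas phase.

Where exactly is the transition state? The transition state lies at 51% of the stretch of the path in which the bonds change. The blind forecast that the transition state would be central holds: judged by how far the bond changes have come, the transition state is central.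

How high is it? The climb comes out as a barrier of 14.6 kcal/mol in electronic energy above the minimum at the reactant end of the path at B3LYP-D3(BJ)/def2-SVP in the gas phase. Beside that figure stands a barrier of 28.0 kcal/mol in electronic energy above the minimum at the reactant end of the path at ωB97M-V/def2-TZVP//B3LYP-D3(BJ)/def2-SVP in the gas phase. On the height of the barrier, the blind forecast of 30.0 kcal/mol for the barrier in electronic energy above the minimum at the reactant end of the path at B3LYP-D3(BJ)/def2-SVP in the gas phase was 15.4 kcal/mol too high.

How many stages does the path pass through? The blind forecast that the path would run in one stage holds: the path has a single stage.

Do the two bonds to sulfur go together or one after the other? Each of them can be placed on the stretch by itself. C2-S3 is half changed at 43% of the stretch of the path in which the bonds change. C9-S3 is half changed at 56% of that stretch. And at the saddle itself? At the transition state, C2-S3 is further along than C9-S3. As for the sequence of the two bonds, the blind forecast that C2-S3 would change before C9-S3 along the path has the numbers leaning in its favour: they put C2-S3 ahead, though not by enough on every measure for a firm call. This step's reaction energy is better taken from ωB97M-V/def2-TZVP, which on the same geometries gives +9.5 kcal/mol. In electronic energy the step is therefore uphill, not downhill.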